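`C=[C:6](O)[N:9](N)/[C:8](O)=[N:2]/C`

At the reactant end of the path, the nitrogen N9 carries three groups: an amino group, the carbon C6 and the carbon C8. C6 bears a hydroxyl group and a methylene end joined to it by a double bond. C8 bears a second hydroxyl group and is joined by a double bond to N2, which carries a methyl group. The reaction under discussion is `C=[C:6](O)[N:9](N)/[C:8](O)=[N:2]/C>>C=[C:6](O)[N:2](C)/[C:8](O)=[N:9]/N`.

Reading the two sides against each other shows what must happen. The amino group stays on N9 and the methyl group stays on N2. C6 keeps its hydroxyl group and its methylene end, C8 keeps its hydroxyl group, and no hydrogen changes its place in the drawn structures. What moves is the unit built on C6, which is bound to N9 on the left and to N2 on the right. One bond forms, C6-N2, and one breaks, N9-C6. In the same step N9-C8 rises to a double bond and C8-N2 drops to a single bond. N2 therefore goes from two neighbours to three, and N9 from three neighbours to two. In the calculation the reacting atoms C6, N9, C8 and N2 form a ring of four atoms at the transition state.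

Three questions are open. Where along the path does the transition state lie? How high does it stand? And do C6-N2 and N9-C6 change together or one after the other?

Two conventions apply to the discussion that comes next. For the energies, barriers are counted from the minimum at the reactant end of the path; unless something else is named they are given in electronic energy, in the gas phase, at B3LYP-D3(BJ)/def2-SVP. For the bonds, charges are IAO charges and bond orders are Wiberg bond orders in the IAO basis.

The atom to watch is C6, with its distances to N9 and to N2. At 50% of the stretch of the path in which the bonds change the electronic energy at B3LYP-D3(BJ)/def2-SVP in the gas phase is 64.4 kcal/mol above the minimum at the reactant end of the path, with C6-N2 at 1.89 Å (bond order 0.41), N9-C6 at 1.82 Å (0.56).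

Where, then, is the summit of the path? The transition state comes at 56% of the stretch of the path in which the bonds change, and judged by how far the bond changes have come, the transition state is central. The saddle point carries a 65.4 kcal/mol barrier in electronic energy above the minimum at the reactant end of the path at B3LYP-D3(BJ)/def2-SVP in the gas phase. Beside it stands a 63.6 kcal/mol barrier in electronic energy above the minimum at the reactant end of the path at ωB97M-V/def2-TZVP//B3LYP-D3(BJ)/def2-SVP in the gas phase.

Turning to the two bonds at C6, N9-C6 and C6-N2 are about equally far along at the transition state. Bond by bond, N9-C6 reaches half of its change at 54% of the stretch of the path in which the bonds change, and C6-N2 reaches half of its change at 57% of that stretch. As for the form of the profile, the path runs in one stage.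

Beyond the transition state, the same two distances are again the thing to look at. At 76% of the stretch of the path in which the bonds change the electronic energy at B3LYP-D3(BJ)/def2-SVP in the gas phase is 53.1 kcal/mol above the minimum at the reactant end of the path, with C6-N2 at 1.63 Å (bond order 0.82), N9-C6 at 2.05 Å (0.17). The point at 76% of that stretch is not the path's end: its energy stands 52.0 kcal/mol above the minimum at the product end of the path. The calculation gives a reaction energy of 1.1 kcal/mol in electronic energy between the minima at the two ends of the path at B3LYP-D3(BJ)/def2-SVP in the gas phase.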